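The bonds to be made in `CC(=O)[N-:7][N+:4](C)=[CH2:8].COC(=O)[CH:3]=[CH2:5]>>COC(=O)[C@@H:3]1[N:7](C(C)=O)[N:4](C)[CH2:8][CH2:5]1` are C8-C5 and N7-C3, and the two bonds that drop to a single bond are C8-N4 and C5-C3. As drawn, from left to right, this step is a 1,3-dipolar cycloaddition of an azomethine imine to an alkene.

The azomethine imine is `CC(=O)[N-:7][N+:4](C)=[CH2:8]`. Its atoms N7, N4 and C8 form a chain with N4 in the middle. N7, at one end of the chain, bears the acetyl group and the formal negative charge, and it has no hydrogen. N4 bears a methyl group and the formal positive charge, and it is joined to C8 by a double bond. C8, at the other end, is a methylene carbon with two hydrogens. The formal charges on N7 and N4 cancel, so this molecule is neutral overall.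

The alkene is `COC(=O)[CH:3]=[CH2:5]`, the methyl ester of acrylic acid. Its double bond lies between C3 and C5. C3 bears the ester group and one hydrogen, and C5 is a methylene end with two hydrogens.

The pairing of ends as drawn is specific: the nitrogen end N7 meets the ester-bearing carbon C3, and the methylene end C8 meets the methylene end C5. The acetyl group, the ester group and the methyl group on N4 are carried through the step with their own bonds unchanged.

The product `COC(=O)[C@H:3]1[CH2:5][CH2:8][N:4](C)[N:7]1C(C)=O` holds a new five-membered ring of C3, N7, N4, C8 and C5. Both formal charges are gone from it, and C3, which now bears the ring bond to N7, the ester group and one hydrogen, is a stereocentre.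

Both barriers are electronic energies in the gas phase, counted from the complex of the two partners, on geometries from B3LYP-D3(BJ)/def2-SVP. Counted from the separated molecules this step's barrier at B3LYP-D3(BJ)/def2-SVP is negative, -0.9 kcal/mol: the two first bind to a complex 8.6 kcal/mol below them, and the saddle point still lies below where they started; so the barriers here count from that complex. One caution: in a basis of this size each partner borrows the other's basis functions once the two are close, which lowers the complex and the transition state by a few kcal/mol against the separated molecules (basis-set superposition). Between B3LYP-D3(BJ)/def2-SVP and ωB97M-V/def2-TZVP this step's barrier moves by +4.2 kcal/mol: from 7.7 kcal/mol to 11.9 kcal/mol. For that change the class's median is +3.7 kcal/mol over 133 steps computed alike; eight of ten lie between +2.5 kcal/mol and +4.4 kcal/mol; this step lies inside that span. In eight of ten or more of these steps the class's median, added to the barrier at B3LYP-D3(BJ)/def2-SVP, gave the barrier at ωB97M-V/def2-TZVP to within 1.2 kcal/mol: on a next step of the class computed alike allow for that much. This step's own sum, 11.4 kcal/mol, misses its barrier at ωB97M-V/def2-TZVP by 0.5 kcal/mol: within the allowance; taken as it is, the barrier at B3LYP-D3(BJ)/def2-SVP misses that at ωB97M-V/def2-TZVP by 4.2 kcal/mol; this step is one of the 133 steps counted.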